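`C[C:9]1=[CH:8][CH:7]=[C:10](Br)[CH2:5][S:1](=O)(=O)[CH2:4]1`

I start with the ring as drawn. It has seven atoms. S1 carries two oxygens and stands between two methylene carbons, C4 and C5. C4 is joined to C9, which bears the methyl group. C5 is joined to C10, which bears the bromine. C7 and C8 link C10 to C9, and the ring holds two double bonds, C7-C10 and C8-C9.

Now I write the step down: `C[C:9]1=[CH:8][CH:7]=[C:10](Br)[CH2:5][S:1](=O)(=O)[CH2:4]1>>C[C:9](/[CH:8]=[CH:7]\[C:10](Br)=[CH2:5])=[CH2:4].O=[S:1]=O`.

I read it off. Two bonds break, C5-S1 and C4-S1, so the sulfur leaves with both its oxygens and the ring opens to a chain. C5-C10 rises to a double bond. C9-C4 rises to a double bond. C7-C8 rises to a double bond. C10-C7 drops to a single bond, and C8-C9 drops to a single bond. The bromine stays on C10 and the methyl group stays on C9.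

As drawn, from left to right, this step is a cheletropic loss of sulfur dioxide from a 2,7-dihydrothiepine 1,1-dioxide to a hexa-1,3,5-triene whose middle double bond is cis along the chain.

Three questions are open. How high is the barrier? How far does that number move with the kind of energy? How far does it move with the level on the same geometries?

I fix my footing before any energy: the level here is ωB97M-V/def2-TZVP//B3LYP-D3(BJ)/def2-SVP in the gas phase and the kind of energy electronic energy, save where another is named; a barrier is measured from the reactant at its lowest located minimum.

On that footing, the calculation has a barrier above the reactant at its lowest located minimum, in electronic energy at ωB97M-V/def2-TZVP//B3LYP-D3(BJ)/def2-SVP in the gas phase that comes to 36.7 kcal/mol.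

Next I go through the kinds of energy, one at a time. Adding zero-point energy brings me to a barrier above the reactant at its lowest located minimum, in electronic energy with zero-point energy at ωB97M-V/def2-TZVP//B3LYP-D3(BJ)/def2-SVP in the gas phase that comes to 34.1 kcal/mol.

The enthalpy of activation is the heat taken up at constant pressure in going from the reactant to the saddle point. For this step I have a barrier above the reactant at its lowest located minimum, in enthalpy at ωB97M-V/def2-TZVP//B3LYP-D3(BJ)/def2-SVP in the gas phase that comes to 34.6 kcal/mol.

Then free energy, with every mode harmonic, where I find a barrier above the reactant at its lowest located minimum, in free energy (harmonic, 1 atm) at ωB97M-V/def2-TZVP//B3LYP-D3(BJ)/def2-SVP in the gas phase that comes to 33.4 kcal/mol.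

What about the low modes? Treating them after Grimme, I get a barrier above the reactant at its lowest located minimum, in free energy (low modes after Grimme, 1 atm) at ωB97M-V/def2-TZVP//B3LYP-D3(BJ)/def2-SVP in the gas phase that comes to 33.5 kcal/mol.

And the standard state? I switch it and read a barrier above the reactant at its lowest located minimum, in free energy (harmonic, 1 M) at ωB97M-V/def2-TZVP//B3LYP-D3(BJ)/def2-SVP in the gas phase that comes to 33.4 kcal/mol.

With both choices in place, I arrive at a barrier above the reactant at its lowest located minimum, in free energy (low modes after Grimme, 1 M) at ωB97M-V/def2-TZVP//B3LYP-D3(BJ)/def2-SVP in the gas phase that comes to 33.5 kcal/mol.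

Now I keep the structures and change the level. With the saddle point and the minima on both sides kept as optimised at B3LYP-D3(BJ)/def2-SVP, the barrier in electronic energy above the reactant at its lowest located minimum in the gas phase comes to 19.8 kcal/mol at B3LYP-D3(BJ)/def2-SVP, 20.8 kcal/mol at B3LYP/6-31G(d), 35.4 kcal/mol at ωB97X-D/def2-TZVP and 36.7 kcal/mol at ωB97M-V/def2-TZVP.

I set one of these against the geometry's own level. Going from B3LYP-D3(BJ)/def2-SVP to ωB97X-D/def2-TZVP//B3LYP-D3(BJ)/def2-SVP, in electronic energy in the gas phase, raises the barrier, counted from the reactant at its lowest located minimum, by 15.6 kcal/mol.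

Last, I turn to where the step leads.

The path has a 9.3 kcal/mol reaction energy between the minima at the two ends of the path, in electronic energy at B3LYP-D3(BJ)/def2-SVP in the gas phase.

It also has a 19.7 kcal/mol reaction energy between the minima at the two ends of the path, in electronic energy at ωB97M-V/def2-TZVP//B3LYP-D3(BJ)/def2-SVP in the gas phase.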